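On the left stands `COC(=O)[C:9](C)=[N+:4]=[N-:8]`, whose diazo carbon C9 carries a methyl group and a methyl ester. Its partner is `[CH:6]#[C:5]CC(=O)OC`, a terminal alkyne: C6 carries a hydrogen, and C5 bears a methylene group that leads to a second methyl ester. The whole step is drawn as `COC(=O)[C:9](C)=[N+:4]=[N-:8].COC(=O)C[C:5]#[CH:6]>>COC(=O)C[C:5]1=[CH:6][N:8]=[N:4][C@:9]1(C)C(=O)OC`. Two new bonds form, C9-C5 and N8-C6, and C5, C6, N8, N4 and C9 close a ring of five atoms.

The step drawn here, read from left to right, is a 1,3-dipolar cycloaddition of a diazo compound to an alkyne.

The forecaster reasoned that the ester on C9 would make the diazo carbon a weaker nucleophile, so the barrier should sit above that of a dipole with no such ester. It judged the side chain on C5 neither strongly withdrawing nor donating, and it reasoned that this would leave the alkyne an ordinary partner that would again push the barrier up. The forecaster expected the methyl group, the ester on C9 and the side chain on C5 to come near one another in the transition state, at a further cost in energy. For the reaction energy the forecaster reasoned that two pi bonds would be traded for two new sigma bonds, which should put the product below the reactants. It expected the lost ester stabilization of the dipole and the cost of closing the ring to temper that release.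

The setting, unless another is named: electronic energy, ωB97M-V/def2-TZVP//B3LYP-D3(BJ)/def2-SVP, the gas phase, with a barrier measured from the separated molecules. The calculation finds a barrier of 15.1 kcal/mol in electronic energy above the separated molecules at ωB97M-V/def2-TZVP//B3LYP-D3(BJ)/def2-SVP in the gas phase. The blind forecast of 23.0 kcal/mol for the barrier in electronic energy above the separated molecules at ωB97M-V/def2-TZVP//B3LYP-D3(BJ)/def2-SVP in the gas phase lies 7.9 kcal/mol over the calculated value.

The same saddle point can be quoted in other kinds of energy. Next in line comes a barrier of 16.5 kcal/mol in electronic energy with zero-point energy above the separated molecules at ωB97M-V/def2-TZVP//B3LYP-D3(BJ)/def2-SVP in the gas phase. The following rung is a barrier of 15.7 kcal/mol in enthalpy above the separated molecules at ωB97M-V/def2-TZVP//B3LYP-D3(BJ)/def2-SVP in the gas phase. Free energy then brings a barrier of 31.2 kcal/mol in free energy (harmonic, 1 atm) above the separated molecules at ωB97M-V/def2-TZVP//B3LYP-D3(BJ)/def2-SVP in the gas phase.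

The treatment of low modes after Grimme gives each vibration an entropy between that of a harmonic oscillator and that of a free rotor, closer to the rotor the softer the vibration, while zero-point energy and enthalpy stay harmonic. With that treatment the saddle point carries a barrier of 31.3 kcal/mol in free energy (low modes after Grimme, 1 atm) above the separated molecules at ωB97M-V/def2-TZVP//B3LYP-D3(BJ)/def2-SVP in the gas phase. Changing the standard state brings a barrier of 29.3 kcal/mol in free energy (harmonic, 1 M) above the separated molecules at ωB97M-V/def2-TZVP//B3LYP-D3(BJ)/def2-SVP in the gas phase. With the low modes handled after Grimme once again, the figure is a barrier of 29.4 kcal/mol in free energy (low modes after Grimme, 1 M) above the separated molecules at ωB97M-V/def2-TZVP//B3LYP-D3(BJ)/def2-SVP in the gas phase.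

The count so far began at the separated molecules. The other starting point is the complex that the two partners form at the reactant end of the path. From there the saddle point carries a barrier of 23.7 kcal/mol in electronic energy above the complex of the two partners at ωB97M-V/def2-TZVP//B3LYP-D3(BJ)/def2-SVP in the gas phase. The free-energy count from that complex comes to a barrier of 26.6 kcal/mol in free energy (harmonic, 1 M) above the complex of the two partners at ωB97M-V/def2-TZVP//B3LYP-D3(BJ)/def2-SVP in the gas phase.

Now for where the step leads. The path ends with a reaction energy of -39.4 kcal/mol in electronic energy between the minima at the two ends of the path at B3LYP-D3(BJ)/def2-SVP in the gas phase. The calculation also has a reaction energy of -43.6 kcal/mol in electronic energy between the minima at the two ends of the path at ωB97M-V/def2-TZVP//B3LYP-D3(BJ)/def2-SVP in the gas phase. Counting the two sides apart yields a reaction energy of -52.1 kcal/mol in electronic energy between the separate, relaxed molecules of the two sides at ωB97M-V/def2-TZVP//B3LYP-D3(BJ)/def2-SVP in the gas phase. The blind forecast of -40.0 kcal/mol for the reaction energy in electronic energy between the separate, relaxed molecules of the two sides at ωB97M-V/def2-TZVP//B3LYP-D3(BJ)/def2-SVP in the gas phase lies 12.1 kcal/mol over the calculated value.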